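What bonds must be made and broken here, and between which labelled atoms? Read them off the reaction as drawn: `C[N-:8][N+:6]#[C:1]C(F)(F)F.C[C:3](c1ncco1)=[O:7]>>C[N:8]1[N:6]=[C:1](C(F)(F)F)[O:7][C@@:3]1(C)c1ncco1`. The step drawn here, read from left to right, is a 1,3-dipolar cycloaddition of a nitrile imine to a carbonyl group. Two bonds form, C1-O7 and N8-C3. Does any bond break outright? None does: what you see on the drawing is two multiple bonds giving up order. O7-C3, the carbonyl double bond, drops to a single bond. C1-N6, a triple bond on the left, stands as a double bond on the right.

Now take the partners one at a time. What is `C[N-:8][N+:6]#[C:1]C(F)(F)F`? Read it as a chain of three atoms, N8, N6 and C1. N8 carries a methyl group and the formal negative charge, N6 carries the formal positive charge and no substituent, and C1 carries the trifluoromethyl group. What is `C[C:3](=[O:7])c1ncco1`? It is a ketone. Its carbonyl carbon, C3, carries a methyl group and an oxazole ring, and O7 is the carbonyl oxygen. The oxazole is a five-membered ring with one oxygen and one nitrogen, attached to C3 through the ring carbon that stands between those two atoms. No labelled atom lies in that ring, and it is drawn the same on both sides.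

Which atom meets which? C1 takes O7, and N8 takes C3. What is new in `C[N:8]1[N:6]=[C:1](C(F)(F)F)[O:7][C@@:3]1(C)c1ncco1`? A five-membered ring runs N8, N6, C1, O7, C3 and closes back on N8, with no formal charges left. C3 now bears N8, O7, the methyl group and the oxazole ring, and it is drawn with one configuration.

Counted from the separated molecules: electronic energies, gas phase, geometries from B3LYP-D3(BJ)/def2-SVP throughout. 3.5 kcal/mol at B3LYP-D3(BJ)/def2-SVP, 8.7 kcal/mol at B3LYP-D3(BJ)/def2-TZVP: this step's barrier moves by +5.2 kcal/mol between the two. Eight of ten of the 39 steps of its class computed alike show a move between +2.4 kcal/mol and +4.7 kcal/mol, with a median of +2.9 kcal/mol: this step lies over the upper end of that span. The barrier at B3LYP-D3(BJ)/def2-SVP with the class's median added came within 1.8 kcal/mol of the barrier at B3LYP-D3(BJ)/def2-TZVP in eight of ten or more of these steps: allow for as much on a next step of the class. On this step itself 3.5 kcal/mol with the median added gives 6.4 kcal/mol, 2.3 kcal/mol from the 8.7 kcal/mol at B3LYP-D3(BJ)/def2-TZVP: outside that allowance; with nothing added the two barriers lie 5.2 kcal/mol apart; this step is itself among the 39 steps counted.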